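What must be known before any number means something? The structures come first. The step as drawn is `C1C[C:5]([CH3:1])([N+:7](=[O:8])[O-:3])C1>>C1C[C:5](=[CH2:1])C1.[N:7](=[O:8])[OH:3]`. The reactant holds a four-membered carbon ring. One ring carbon, C5, carries two groups: a methyl group, whose carbon is C1, and a nitro group, whose nitrogen is N7. O3 is an oxygen on N7, and H1 is a hydrogen on C1. In the products, C1 stands as a methylene end on the ring, and N7, O3, O8 and H1 have left as one small molecule. The drawing asks for these changes: H1-C1 breaks, C5-N7 breaks and H1-O3 forms. C1-C5 rises to a double bond. As drawn, from left to right, this step is a five-centre loss of nitrous acid from a nitroalkane.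

How high is the saddle point of this step? Is that height one number, or does it depend on where the count starts, on the level of theory and on the medium? A sceptic wants each of these questions answered before quoting anything.

The level is ωB97M-V/def2-TZVP//B3LYP-D3(BJ)/def2-SVP in the gas phase, the energies are given in electronic energy and a barrier is counted from the reactant at its lowest located minimum, unless something else is named. For the height asked about, the calculation finds a barrier of 48.1 kcal/mol above the reactant at its lowest located minimum, in electronic energy at ωB97M-V/def2-TZVP//B3LYP-D3(BJ)/def2-SVP in the gas phase.

Now test the zero. A reactant at its lowest located minimum is one place to start. The path, however, has a minimum of its own at its reactant end, and a careful reader asks what the count looks like from there. Starting at that end, the step has a barrier of 46.9 kcal/mol above the minimum at the reactant end of the path, in electronic energy at ωB97M-V/def2-TZVP//B3LYP-D3(BJ)/def2-SVP in the gas phase.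

Next comes the level. Hold the geometries still and change only the method for the energy: how far does the figure travel? On the geometries optimised at B3LYP-D3(BJ)/def2-SVP, the saddle point's and those of the minima on both sides, the barrier in electronic energy above the reactant at its lowest located minimum in the gas phase comes to 45.0 kcal/mol at B3LYP-D3(BJ)/def2-SVP, 49.7 kcal/mol at M06-2X/def2-TZVP, 50.2 kcal/mol at ωB97X-D/def2-SVP, 48.9 kcal/mol at ωB97X-D/def2-TZVP and 48.1 kcal/mol at ωB97M-V/def2-TZVP. What does each level add against the one that produced the geometries? From B3LYP-D3(BJ)/def2-SVP to M06-2X/def2-TZVP//B3LYP-D3(BJ)/def2-SVP the barrier, counted from the reactant at its lowest located minimum, rises by 4.7 kcal/mol; both barriers are in electronic energy in the gas phase. For the next pair, from B3LYP-D3(BJ)/def2-SVP to ωB97X-D/def2-SVP//B3LYP-D3(BJ)/def2-SVP the barrier, counted from the reactant at its lowest located minimum, rises by 5.2 kcal/mol; both barriers are in electronic energy in the gas phase. For the last pair, from B3LYP-D3(BJ)/def2-SVP to ωB97X-D/def2-TZVP//B3LYP-D3(BJ)/def2-SVP the barrier, counted from the reactant at its lowest located minimum, rises by 3.9 kcal/mol; both barriers are in electronic energy in the gas phase.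

Last, the medium. Does a continuum around the molecules shift the barrier, and does the choice of continuum model count? Two solvents, each in two models, put that question four times. The barrier, counted from the reactant at its lowest located minimum, moves by 0.3 kcal/mol on the way from the gas phase into a conductor-like polarizable continuum model of acetonitrile, at B3LYP-D3(BJ)/def2-SVP, in electronic energy: the two values count as about the same. With the second model of that solvent, the barrier, counted from the reactant at its lowest located minimum, moves by 0.4 kcal/mol on the way from the gas phase into the SMD (solvation model based on density) continuum model of acetonitrile, at B3LYP-D3(BJ)/def2-SVP, in electronic energy: the two values count as about the same. In the other solvent, the barrier, counted from the reactant at its lowest located minimum, moves by 0.3 kcal/mol on the way from the gas phase into a conductor-like polarizable continuum model of toluene, at B3LYP-D3(BJ)/def2-SVP, in electronic energy: the two values count as about the same. With its second model, the barrier, counted from the reactant at its lowest located minimum, moves by 0.2 kcal/mol on the way from the gas phase into the SMD (solvation model based on density) continuum model of toluene, at B3LYP-D3(BJ)/def2-SVP, in electronic energy: the two values count as about the same.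

Where does the step lead? The step has an 18.9 kcal/mol reaction energy between the minima at the two ends of the path, in electronic energy at ωB97M-V/def2-TZVP//B3LYP-D3(BJ)/def2-SVP in the gas phase. It shows a 22.4 kcal/mol reaction energy between the minima at the two ends of the path, in electronic energy at B3LYP-D3(BJ)/def2-SVP in the gas phase.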